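How high is the barrier for this step, and how far does that number differ from one level of theory to the next?

Good question, and we start with the drawing: `Br/[CH:5]=[CH:8]/[CH:3]=[CH2:1].O=C1C=CC(=O)[CH:7]=[C:6]1Br>>O=C1C=CC(=O)[C@H:7]2[CH2:1][CH:3]=[CH:8][C@@H:5](Br)[C@@:6]12Br`. Look at the groups on and next to the reacting atoms. In the diene `[CH2:1]=[CH:3]/[CH:8]=[CH:5]/Br`, C5 at one end of the chain carries a bromine, while C1 at the other end is a methylene end. In the six-membered ring of `O=C1C=CC(=O)[C:6](Br)=[CH:7]1`, C6 carries the other bromine and C7 carries a hydrogen, and each of these two atoms stands next to a carbonyl carbon.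

Now pair them up. C1 meets C7 and C5 meets C6, so two bonds form, C1-C7 and C5-C6, and a new six-membered ring closes. C1-C3 drops to a single bond, C8-C5 drops to a single bond, C3-C8 rises to a double bond, and C7-C6 drops to a single bond.

The step drawn here, read from left to right, is a Diels-Alder reaction.

The saddle point of this step and the minima on both sides were optimised at B3LYP-D3(BJ)/def2-SVP, and at the saddle point the reacting atoms form a ring of six atoms, in the endo arrangement. The two other levels, B3LYP-D3(BJ)/def2-TZVP and PBE0-D3(BJ)/def2-TZVP, are single points on those structures.

That leaves three open questions. How high is the barrier at the level of the geometry? What does going to each of the other two levels do to it? And what is the energy of the whole step?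

One convention comes first: unless something else is named, an energy here is an electronic energy at B3LYP-D3(BJ)/def2-SVP in the gas phase, and a barrier is counted from the separated molecules.

Take the shifts before the barriers. Going from B3LYP-D3(BJ)/def2-SVP to B3LYP-D3(BJ)/def2-TZVP//B3LYP-D3(BJ)/def2-SVP, in electronic energy in the gas phase, raises the barrier, counted from the separated molecules, by 4.1 kcal/mol. Turning to the remaining level, going from B3LYP-D3(BJ)/def2-SVP to PBE0-D3(BJ)/def2-TZVP//B3LYP-D3(BJ)/def2-SVP, in electronic energy in the gas phase, raises the barrier, counted from the separated molecules, by 1.2 kcal/mol.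

Now the barriers themselves, starting from the level of the geometry: keeping the structures of the saddle point and of the minima on both sides as B3LYP-D3(BJ)/def2-SVP gave them, the barrier in electronic energy above the separated molecules in the gas phase is 5.8 kcal/mol at B3LYP-D3(BJ)/def2-SVP, 9.9 kcal/mol at B3LYP-D3(BJ)/def2-TZVP and 7.0 kcal/mol at PBE0-D3(BJ)/def2-TZVP.

Finally, the whole step, ending in `O=C1C=CC(=O)[C@]2(Br)[C@H](Br)C=CC[C@H]12`: the calculation gives a -42.8 kcal/mol reaction energy at B3LYP-D3(BJ)/def2-SVP in the gas phase, in electronic energy, between the separate, relaxed molecules of the two sides. The two other levels give a -34.2 kcal/mol reaction energy at B3LYP-D3(BJ)/def2-TZVP//B3LYP-D3(BJ)/def2-SVP in the gas phase, in electronic energy, between the separate, relaxed molecules of the two sides and a -43.6 kcal/mol reaction energy at PBE0-D3(BJ)/def2-TZVP//B3LYP-D3(BJ)/def2-SVP in the gas phase, in electronic energy, between the separate, relaxed molecules of the two sides.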